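Could you walk me through this reaction of a boron-bearing ketone: which bonds change, and how high is the barrier?

Gladly, and let us start from the drawing, `C[B:5](C)[C:3](C)(C)[C:8](CC#N)=[O:7]>>C[B:5](C)[O:7][C:8](CC#N)=[C:3](C)C`. On the left, the boron B5 carries two methyl groups and is bonded to C3. C3 carries two methyl groups of its own and is joined to the carbonyl carbon C8. C8 holds the oxygen O7 and a cyanomethyl group. On the right, B5 is bonded to O7, and C8 and C3 share a double bond, with every methyl group and the cyanomethyl group still on the atoms that held them. Two bonds are drawn as forming or breaking: B5-O7 forms and B5-C3 breaks. In the same step, C3-C8 rises to a double bond and C8-O7 drops to a single bond. The step drawn here, read from left to right, is a 1,3-shift of boron from carbon to oxygen in an alpha-boryl ketone.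

From the structures one would expect the electron-deficient boron B5 to reach for the lone pair on O7, the best donor nearby. The forecaster reasoned that the new bond to oxygen should be stronger than the bond to carbon it replaces. It reasoned that the pull toward O7 should come before B5-C3 has to give way, so B5-O7 should change ahead of B5-C3. The forecaster expected the whole motion to pass in one concerted stage through a single saddle. A step so exothermic and so well aligned should also have a low barrier and an early transition state.

Now to the calculation: what follows is electronic energy at B3LYP-D3(BJ)/def2-SVP in the gas phase, with each barrier counted from the minimum at the reactant end of the path, wherever nothing else is named. The bond orders are of Wiberg's kind, in the IAO basis.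

Watch the boron atom B5 and its two bonds: 25% of the way along the stretch of the path in which the bonds change, the electronic energy at B3LYP-D3(BJ)/def2-SVP in the gas phase lies 9.2 kcal/mol above the minimum at the reactant end of the path; B5-O7 measures 1.78 Å (bond order 0.49), B5-C3 measures 1.72 Å (0.74).

Where does the transition state lie? 36% of the stretch of the path in which the bonds change lies before the transition state.

Its height comes out as a 9.3 kcal/mol barrier above the minimum at the reactant end of the path, in electronic energy at ωB97M-V/def2-TZVP//B3LYP-D3(BJ)/def2-SVP in the gas phase. Alongside it stands a 10.5 kcal/mol barrier above the minimum at the reactant end of the path, in electronic energy at B3LYP-D3(BJ)/def2-SVP in the gas phase. The blind forecast of 13.0 kcal/mol for the barrier in electronic energy above the minimum at the reactant end of the path at B3LYP-D3(BJ)/def2-SVP in the gas phase was 2.5 kcal/mol too high.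

Turning to the position of that saddle, the blind forecast that the transition state would be early does not hold: early or late is judged here by the bond orders: on average the two forming and breaking bonds have come 48% of their way at the transition state (early under 40%, late over 60%), which makes it central; the place on the way, in per cent of the stretch, is a second measure.

Do B5-O7 and B5-C3 change together or one after the other? The blind forecast that B5-O7 would change before B5-C3 along the path has the numbers leaning in its favour: the bond orders before the saddle put B5-O7 ahead, though the lead is not large enough on every measure for a firm call.

The forecast that the path would run in one stage holds: along the path the bonds change in one stage.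

Return to B5 and its neighbours O7 and C3: 74% of the way along the stretch of the path in which the bonds change, the electronic energy at B3LYP-D3(BJ)/def2-SVP in the gas phase lies 3.9 kcal/mol below the minimum at the reactant end of the path; B5-O7 measures 1.42 Å (bond order 0.99), B5-C3 measures 2.63 Å (0.06).

At 74% of that stretch the path is not yet at its end: the energy there lies 20.0 kcal/mol above the minimum at the product end of the path. The step shows a -23.9 kcal/mol reaction energy between the minima at the two ends of the path, in electronic energy at B3LYP-D3(BJ)/def2-SVP in the gas phase.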